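A: On seeing the structures, the forecaster thought of an alkyl shift over a three-carbon frame, with the migrating carbon held partly by both of its partners in a bridged transition state.

B: Let me set the drawn structures side by side. The reactant is `C[CH2:4][C:9](=O)[CH:2]=[C:6](N)N` and the product is `C[CH2:4][C:6](N)(N)[CH:2]=[C:9]=O`. C4-C9 breaks and C4-C6 forms. The reacting atoms C4, C9, C2 and C6 make a ring of four atoms at the saddle point. What did the forecaster make of the two sides?

A: The forecaster reasoned that the two amino groups push electron density toward the carbonyl group and stabilise the reactant. It reasoned that the product gives this up and holds a reactive cumulated unit instead. The forecaster also argued that a simple primary alkyl group should migrate only at an intrinsic cost, since it thought that no good orbital arrangement is at hand for such a shift. From both reasons it expected the barrier that it named.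

B: And the geometry?

A: The forecaster reasoned that a product lying above the reactant should give a transition state that looks like the product. The forming bond was expected to be the shorter of the two, and the breaking bond was expected to be stretched beyond it.

B: Then to the saddle point itself. What are the two distances?

A: The calculation gives 2.25 Å for C4-C6 and 2.18 Å for C4-C9 at the transition state.

B: Before any bond order, what do the words mean here?

A: Here charges are IAO charges and bond orders are Wiberg bond orders in the IAO basis, at B3LYP-D3(BJ)/def2-SVP on the data set's geometries. For the two bonds to the migrating carbon the calculation gives a C4-C6 bond order of 0.34 at the transition state and a C4-C9 bond order of 0.33. Around the frame it gives a C9-C2 bond order of 1.57 and a C6-C2 bond order of 1.02.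

B: How far has each of the two bonds changed?

A: By bond order, C4-C6 has made 36% of its change in bond order, and C4-C9 has made 66% of its change in bond order. On the average of the pair, the two forming and breaking bonds have made 51% of their change in bond order on average.

B: Now the energies. Under which convention?

A: In what comes next, energies are given in electronic energy at B3LYP-D3/TZVP in the gas phase, unless something else is named, and a barrier is counted from the reactant as the data set optimised it on its own. The energies are the RGD1 data set's own, at B3LYP-D3/TZVP; the set assigned the saddle point to this reaction with a trained classifier and reports no path followed from it at a DFT level; bond orders and charges are ours, at B3LYP-D3(BJ)/def2-SVP on the data set's geometries. The calculation gives a 76.1 kcal/mol barrier in electronic energy at B3LYP-D3/TZVP in the gas phase (above the reactant as the data set optimised it on its own).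

B: And the two sides against each other?

A: The calculation gives a reaction energy of 29.3 kcal/mol in electronic energy at B3LYP-D3/TZVP in the gas phase (between the molecules of the two sides, each as the data set optimised it on its own). For the back reaction it gives a 46.7 kcal/mol reverse barrier in electronic energy at B3LYP-D3/TZVP in the gas phase (above the product as the data set optimised it on its own).

B: Then the verdicts, item by item. The barrier?

A: On the height, the blind forecast of 60.0 kcal/mol for the barrier in electronic energy at B3LYP-D3/TZVP in the gas phase (above the reactant as the data set optimised it on its own) came out 16.1 kcal/mol too low.

B: The place of the transition state?

A: On that point, the blind forecast that the transition state would be late does not hold: this is a central transition state.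

B: The forming bond?

A: For the new bond, the blind forecast of 2.05 Å for C4-C6 at the transition state came out 0.20 Å too short.

B: And the breaking one?

A: For the bond to the carbonyl carbon, the forecast of 2.25 Å for C4-C9 came out 0.07 Å too long, which counts as a hit.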